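Both paths start from one structure, `c1ccc(C[C@@H:1]2[CH:9]=[N:6][CH2:7]2)cc1`. I read it off. It is a four-membered ring with one nitrogen in it, and it carries a benzyl group. Now the labels. The benzyl group stands on C1. C1 is bonded to C7 and to C9. C9 is double-bonded to N6, and N6 is bonded to C7. That closes the ring.

Next I look at what must change. The whole step, written for the E-alkene, is `c1ccc(C[C@@H:1]2[CH:9]=[N:6][CH2:7]2)cc1>>c1ccc(C/[CH:1]=[CH:9]/[N:6]=[CH2:7])cc1`. C1-C7 breaks. I take that bond as the one to watch. C1-C9 rises to a double bond. N6-C7 rises to a double bond. C9-N6 drops to a single bond. The ring is gone. An open chain stands in its place: C7 double-bonded to N6, N6 singly bonded to C9, C9 double-bonded to C1, and the benzyl group still on C1. Both paths share this list of bonds.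

Where, then, is the fork? It lies at the new double bond C1-C9. The bonds are the same, and the paths go by two names. One path gives the E-alkene, `C=N/C=C/Cc1ccccc1`. The other gives the Z-alkene, `C=N/C=C\Cc1ccccc1`.

I leave three questions open. How far has C1-C7 come at each transition state? How high is each barrier? Do the two products differ in energy?

I start with C1-C7. I fix the yardstick: the bond orders are of Wiberg's kind, in the IAO basis, at B3LYP-D3(BJ)/def2-SVP. I follow one path to its saddle point and ask about the breaking bond. C1-C7 has covered 43% of the way to its product bond order at the E-alkene transition state. I follow the other path in the same way. C1-C7 has covered 44% of the way to its product bond order at the Z-alkene transition state.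

Now I turn to the heights. Barriers are counted from the reactant at its lowest located minimum; unless something else is named they are given in electronic energy, in the gas phase, at ωB97M-V/def2-TZVP//B3LYP-D3(BJ)/def2-SVP. Each path has its barrier, and I put the two side by side: from the E-alkene path to the Z-alkene path the barrier in electronic energy above the reactant at its lowest located minimum at ωB97M-V/def2-TZVP//B3LYP-D3(BJ)/def2-SVP in the gas phase goes up by 5.2 kcal/mol, from 36.5 kcal/mol to 41.7 kcal/mol. That gives me the verdict: the E-alkene path is favoured over the Z-alkene path, of the paths computed.

What sets the two transition states apart? I go back to the breaking bond and compare. The share of its change in bond order that C1-C7 has made at the E-alkene transition state, 43%, and that at the Z-alkene transition state, 44%, are about the same. Where does each saddle point stand along its path? The transition state is central in both paths.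

Then I take the third question, the two products. The reaction energy in electronic energy between the separate, relaxed molecules of the two sides at ωB97M-V/def2-TZVP//B3LYP-D3(BJ)/def2-SVP in the gas phase on the E-alkene path, -4.6 kcal/mol, and that on the Z-alkene path, -4.7 kcal/mol, are about the same.

One question remains. How far does the gap hang on the level? The barrier in electronic energy above the reactant at its lowest located minimum at B3LYP-D3(BJ)/def2-SVP in the gas phase on the E-alkene path, 33.3 kcal/mol, is lower than that on the Z-alkene path, 38.4 kcal/mol.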